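`N#CC/[CH:6]=[CH:2]/[CH2:9][B:1](Cl)Cl>>N#CC[C@H:6]([CH:2]=[CH2:9])[B:1](Cl)Cl`

`Clc1ccc(/[CH:6]=[CH:2]/[CH2:9][B:1](Cl)Cl)cc1>>Clc1ccc([C@H:6]([B:1](Cl)Cl)[CH:2]=[CH2:9])cc1`

The two reactions drawn here belong to one class: read from left to right, each is a 1,3-borotropic shift of an allylboron compound.

One group is changed between the two structures, and it stands on C6: a cyanomethyl group in the cyanomethyl member, a 4-chlorophenyl group in the 4-chlorophenyl member. The rest of the drawing is identical. Each starting molecule has a three-carbon allyl chain, C9, C2 and C6, with the double bond between C2 and C6. C9 is a methylene carbon and carries B1, a boron atom with two chlorines on it. C6 carries one hydrogen and the varied group. In the cyanomethyl member, a methylene carbon lies between C6 and the cyano group. In the 4-chlorophenyl member, C6 is bonded directly to the ring, and the ring chlorine stands opposite that point of attachment.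

In both reactions, boron shifts from one end of the chain to the other: B1-C6 forms and B1-C9 breaks. In the same step, C2-C6 drops to a single bond and C9-C2 rises to a double bond. The varied group therefore sits on an atom that gains a bond. In each product, C6 bears hydrogen, B1, the varied group and a vinyl group made of C2 and C9, and B1 keeps both chlorines.

The numbers compared are barriers at B3LYP-D3(BJ)/def2-SVP in the gas phase; the geometries come from B3LYP-D3(BJ)/def2-SVP for both kinds of energy, the harmonic frequencies from the same level; a gap is called only where it is larger than 1.0 kcal/mol; both members' barriers are counted from the reactant at its lowest located minimum; the free energies are for 298.15 K, each molecule taken as an ideal gas at 1 atm.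

The cyanomethyl member's barrier stands at 24.7 kcal/mol and the 4-chlorophenyl member's at 26.1 kcal/mol in electronic energy: the two lie 1.4 kcal/mol apart, and the cyanomethyl member has the lower barrier.

In free energy the calculation gives 26.9 kcal/mol for the cyanomethyl member and 28.1 kcal/mol for the 4-chlorophenyl member: the two lie 1.2 kcal/mol apart, and the cyanomethyl member has the lower barrier.

The cyanomethyl member's barrier moves by +2.2 kcal/mol from electronic energy to free energy, the 4-chlorophenyl member's by +2.0 kcal/mol: the gap (the 4-chlorophenyl member's barrier less the cyanomethyl member's) goes from +1.4 kcal/mol to +1.2 kcal/mol and so moves by 0.2 kcal/mol.

For the 130 pairs counted in this class, which 95 reactions make up, the same change of the kind of energy moves a barrier by 2.2 kcal/mol in the median and a pair's gap by 0.5 kcal/mol, sizes without sign; eight of ten gaps move by 0.9 kcal/mol or less; among the 88 pairs with a called gap in electronic energy the order is the same in free energy for 82, the other way round for none and too close to call for 6; this pair is one of those counted.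

With a further pair of the class in view, the gap in free energy is estimated as the gap in electronic energy, plus or minus 0.9 kcal/mol in eight cases of ten; a barrier by itself moves by 2.2 kcal/mol in the median, at least twice as far as a gap (0.5 kcal/mol); what is counted is what the change of the kind of energy does to a pair's gap, not the error of the harmonic treatment.

This pair's own move of the gap, 0.2 kcal/mol, lies within the 0.9 kcal/mol that covers eight cases of ten; the cyanomethyl member has the lower barrier in electronic energy and in free energy alike: the order holds.

How often such an estimate holds was counted on some computed cases of the class; for further cases it may hold less often.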